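From `Clc1ccc([N:1]=[N+:6]=[N-:2])cc1.C[C:5]#[C:7]C1OCCO1>>C[c:5]1[n:2][n:6][n:1](-c2ccc(Cl)cc2)[c:7]1C1OCCO1` the forecaster inferred that neither molecule should be strongly activated. The step drawn here, read from left to right, is a 1,3-dipolar cycloaddition of an azide to an alkyne. Partner A is `[N-:2]=[N+:6]=[N:1]c1ccc(Cl)cc1`, which bears N1, N2 and N6, and partner B is `C[C:5]#[C:7]C1OCCO1`, which bears C5 and C7. The azide chain of partner A runs N1, N6, N2, with N1 attached to the chlorophenyl ring. In partner B the triple bond joins C5 and C7; C5 bears the methyl group and C7 bears the dioxolane ring. N1-C7 and N2-C5 are the two bonds that form, and N1, N6, N2, C5 and C7 make up the new ring of the product.

The forecaster judged that the methyl group and the acetal-type ring would push or pull electrons only weakly. It reasoned that the frontier orbitals should pair in an ordinary, balanced way. It thought that substitution on both alkyne carbons should raise the barrier somewhat. The chlorine and the aryl ring were expected to help modestly, since they would lower the azide orbitals slightly and delocalize the dipole. From these points the forecaster inferred a figure for the barrier. For the geometry, the forecaster mistook N2 for the more nucleophilic end of the azide, which is in fact the substituted nitrogen, N1. It expected N2-C5 to be the shorter forming bond, since C5 would be the less hindered carbon. N1-C7 was expected to be the longer one, since the aryl ring and the dioxolane ring would get in each other's way. The forecaster argued that a strongly exothermic step should reach its transition state well before the product. It concluded that the transition state would be early.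

The saddle point in the calculation has a single imaginary frequency of 366i cm-1, and the path has a single stage. Unless something else is named, an energy here is an electronic energy at ωB97M-V/def2-TZVP on geometries from B3LYP-D3(BJ)/def2-SVP in the gas phase and a barrier is counted from the complex of the two partners. The step comes with a -68.2 kcal/mol reaction energy at ωB97M-V/def2-TZVP//B3LYP-D3(BJ)/def2-SVP in the gas phase, in electronic energy, between the minima at the two ends of the path. For a continuum medium, at B3LYP-D3(BJ)/def2-SVP, in electronic energy, the SMD (solvation model based on density) continuum model of acetonitrile in place of the gas phase moves the barrier, counted from the complex of the two partners, by 0.6 kcal/mol: the two values count as about the same. The corresponding test with toluene reads the same way: at B3LYP-D3(BJ)/def2-SVP, in electronic energy, the SMD (solvation model based on density) continuum model of toluene in place of the gas phase moves the barrier, counted from the complex of the two partners, by 0.2 kcal/mol: the two values count as about the same. Across the functionals and basis sets, the barrier in electronic energy above the complex of the two partners in the gas phase, always with the saddle point and the minima on both sides as optimised at B3LYP-D3(BJ)/def2-SVP, comes to 18.5 kcal/mol at B3LYP-D3(BJ)/def2-SVP, 19.6 kcal/mol at B3LYP/6-31G(d), 16.7 kcal/mol at B3LYP-D3(BJ)/6-31G(d), 23.1 kcal/mol at M06-2X/6-311+G(d,p) and 22.7 kcal/mol at ωB97M-V/def2-TZVP. The blind forecast of 27.0 kcal/mol for the barrier in electronic energy above the complex of the two partners at ωB97M-V/def2-TZVP//B3LYP-D3(BJ)/def2-SVP in the gas phase came out 4.3 kcal/mol too high.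

The geometry of the saddle point comes next. The optimised structure has N1-C7 measuring 2.25 Å at the transition state. The forecast of 2.28 Å for N1-C7 came out 0.03 Å too long, which counts as a hit. The second forming bond appears as N2-C5 measuring 2.12 Å. The forecast of 2.17 Å for N2-C5 came out 0.05 Å too long, which counts as a hit. The ring of the product carries N1-C7 measuring 1.37 Å at the product end of the path and N2-C5 measuring 1.37 Å.

How far has the electronic structure moved at the saddle point? Charges are IAO charges and bond orders are Wiberg bond orders in the IAO basis, at B3LYP-D3(BJ)/def2-SVP. The transition state has N1-C7 with a bond order of 0.24 at the transition state and N2-C5 with a bond order of 0.31. Within the two partners, the same structure has N6-N2 with a bond order of 2.10 and C7-C5 with a bond order of 2.46. Between the partners, partner B has given up 0.06 e of charge at the transition state, and partner A has taken up 0.06 e of charge at the transition state. In the imaginary mode, N1-C7 makes up 26% of the stretching of the two forming bonds in the imaginary mode, and N2-C5 makes up 74% of the stretching of the two forming bonds in the imaginary mode. Measured by bond order, N1-C7 has made 20% of its change in bond order at the transition state, and N2-C5 has made 23% of its change in bond order. On average the two forming bonds stand at 22% of their change in bond order. The structure has a synchronicity of 0.92 at the transition state, and at the transition state, N2-C5 and N1-C7 are about equally far along. The blind forecast that the transition state would be early holds: this is an early transition state.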